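Which bonds have to be made and broken to read `CC(=O)[C:1]([CH:6]=[CH2:9])=[N+:4]=[N-:2]>>CC(=O)[C:1]1=[CH:6][CH2:9][N:2]=[N:4]1` from left to right, and how does this step stand in its class?

The step drawn here, read from left to right, is a 1,5-electrocyclisation of a vinyldiazo compound to a 3H-pyrazole.

The one bond to be made is C9-N2, and no bond is lost outright. C9-C6 and C1-N4 drop to single bonds, and C6-C1 rises to a double bond. On the left stands an open-chain vinyldiazo compound: C1 carries the acetyl group, the vinyl group of C6 and C9, and the diazo group, in which N4 bears the positive formal charge and the terminal N2 the negative one. On the right stands a five-membered ring of C1, C6, C9, N2 and N4 with no formal charges. Within it, C9 is a methylene carbon and N4 is the nitrogen on C1.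

All energies are electronic energies in the gas phase; one set of geometries, optimised at B3LYP-D3(BJ)/def2-SVP, serves both levels; a reaction energy is the difference between the reactant and the product, each at its lowest located minimum. The reaction energy of this step is -4.1 kcal/mol at M06-2X/def2-TZVP, -8.1 kcal/mol at ωB97M-V/def2-TZVP; that is a shift of -4.0 kcal/mol. Within the class, over 97 counted steps, the same change of level shifts the reaction energy by -3.8 kcal/mol in the median, by -4.5 kcal/mol to -3.5 kcal/mol in eight of ten; among those counted, this step lies inside that span. As to a further step of the class, take 3.8 kcal/mol off its reaction energy at M06-2X/def2-TZVP to estimate the one at ωB97M-V/def2-TZVP; 0.7 kcal/mol is the margin (how far that span reaches from its median); the margin tells how well the one level can stand in for the other in this class, not how accurate either is. For this step the rule yields -4.1 kcal/mol less 3.8 kcal/mol, that is -7.9 kcal/mol; at ωB97M-V/def2-TZVP the calculation gives -8.1 kcal/mol; the two values lie 0.2 kcal/mol apart, inside the margin.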